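Start with me at the reactant end of the path, before any bond has started to change. What do you have in front of you? Two separate molecules, and the reaction as drawn makes one ring compound out of them: `O=[C:8]=[CH:3]F.C1CCC(C[CH:5]=[O:7])C1>>O=[C:8]1[C@H:3](F)[C@H:5](CC2CCCC2)[O:7]1`.

The step drawn here, read from left to right, is a [2+2] cycloaddition of a ketene with a carbonyl compound to a beta-lactone.

Take the ketene, `O=[C:8]=[CH:3]F`, atom by atom. C8 carries two double bonds, one to an oxygen that bears no label and one to C3. C3 carries a fluorine and a hydrogen. So the fluorine stands directly on one of the reacting atoms, and C8 has no substituent beyond its oxygen and C3.

Now the aldehyde, `[O:7]=[CH:5]CC1CCCC1`. C5 is double-bonded to O7 and carries a hydrogen. Its remaining neighbour is a methylene group, and that methylene is attached to a cyclopentane ring. The ring therefore stands one carbon away from C5, and none of its atoms is labelled.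

Which bonds have to change? Two bonds form. C3-C5 is a new bond, joining the fluorine-bearing carbon of the ketene to the aldehyde carbon. C8-O7 is a new bond, joining the central carbon of the ketene to the aldehyde oxygen. Does anything break outright? No, the two partners lose no atom and no bond entirely. What happens instead is a change of order in two of the double bonds. C3-C8 drops to a single bond. C5-O7 drops to a single bond. The double bond from C8 to its unlabelled oxygen appears on both sides of the reaction.

Walk round the product, `O=[C:8]1[O:7][C@@H:5](CC2CCCC2)[C@H:3]1F`, and you can count the result: from C8 to C3, on to C5, on to O7, and back to C8. That makes a four-membered ring, with a carbonyl group at C8. And where have the substituents gone? The fluorine is still on C3, and the methylene with its cyclopentane ring is still on C5, so these two groups now stand on neighbouring ring atoms. Each of these two carbons also keeps its hydrogen, and the product as drawn has a defined stereocentre at both.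

How far have C3-C5 and C8-O7 come at the saddle point of this step?

Energies are electronic, at B3LYP-D3(BJ)/def2-SVP in the gas phase, counted from the complex of the two partners; how far a bond has come means the share made of its change in Wiberg bond order between the path's two ends. 15.8 kcal/mol is the barrier, -37.3 kcal/mol the reaction energy. The saddle point has C3-C5 at 2.38 Å (bond order 0.23) and C8-O7 at 1.84 Å (bond order 0.38). At the saddle point the two forming bonds have come 30% of their way on the mean; its class, 342 steps computed alike, has a median of 34%, with eight of ten from 29% to 41%: this step lies at the lower edge of that span, within a point of its end. Up to a reaction energy of -30.7 kcal/mol, their median, these steps make up the more downhill half, with saddle points at a median of 32%; the other half at 36%: 4 points apart, the more downhill half the less far along, but step by step the tie is weak (a correlation of +0.33 between reaction energy and progress; under +0.50): in this class the two halves do not part clearly; this step is of the more downhill half. Taken class by class, 87 classes computed alike: the classes' saddle points lie at a median of 27% in the third with the most downhill median reaction energies (-107.9 kcal/mol to -31.5 kcal/mol), 39% in the middle third, 51% in the third at the uphill end (-9.5 kcal/mol to +39.7 kcal/mol); this step's class, at -30.7 kcal/mol, belongs to the middle third; for related steps textbooks know this direction, the more downhill the earlier the saddle point, as the Hammond postulate. In this step's class the bonds have come within 7 points of the class's median in eight of ten or more of the steps: so much to allow for on a next step of the class.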